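`[CH:8]1([CH2:5]C(=O)O)[CH2:1][CH2:3][N:6]([CH2:7][CH2:4]1)[C:2]([C:9]([C@@H](c1cc(Cl)ccc1)NC(=O)c1ccc(/C(=N\[H])N)cc1)(C)C)=O`

Start with the rings. You have a benzene ring carrying an amidine group and, at the opposite ring position, an amide carbonyl. The amide nitrogen leads to a single carbon that carries a second benzene ring, this one with a chlorine atom at a meta position. That same carbon is bonded to C9, which holds a pair of methyl groups, and C9 is bonded to the carbonyl carbon C2. C2 is bonded to N6, and N6 belongs to a piperidine ring, the last ring of the molecule. Each ring stands apart from the others, joined to them by these short chains. Here is the drawing: `[CH:8]1([CH2:5]C(=O)O)[CH2:1][CH2:3][N:6]([CH2:7][CH2:4]1)[C:2]([C:9]([C@@H](c1cc(Cl)ccc1)NC(=O)c1ccc(/C(=N\[H])N)cc1)(C)C)=O`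

No bond forms or breaks: this is a piperidine ring passing out of its chair. Read the ring around from its nitrogen: N6 is bonded to C3 and C7, C3 to C1, C7 to C4, and both C1 and C4 to C8, which lies across the ring from N6. The origin of the energies and coordinates is OrbMol v2, a neural network potential. Now look at what hangs on the ring. C8 carries C5, a methylene group ending in a carboxylic acid. N6 carries the carbonyl C2, and that amide unit, with C9 and its methyl groups behind it, lies beside C3 and C7.

The drawing leaves several things open. Which chair does the ring start in? The chair is the one in which C5 on C8 is equatorial. Where does it go from there? From the chair the ring goes over to a boat-like form. How much pucker does the ring keep along the way? The total pucker of the ring reads 0.56 Å at the top, against 0.57 Å in the chair and 0.69 Å in the boat-like form. What does the nitrogen do meanwhile? The angle sum at N6 moves from about 355° through 357° at the top to about 355°. And the amide link itself? The departure from flat about C2-N6 is about 10° at the top.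

Now for the energies. The scale is gas-phase electronic energy, from the starting minimum. Climbing out of the chair, the ring meets a 7.4 kcal/mol barrier. The barrier rests on a single initial conformer. And where does the ring land? The second minimum sits 4.9 kcal/mol above the first. The boat-like form is held by a barrier of 2.5 kcal/mol for the way back. The potential imitates ωB97M-V with def2-TZVPD. Keep that origin in mind as you read these figures, and keep in mind where this walk ends. The step ends before the opposite chair, which was not calculated.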